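`CC(=O)N1[CH2:4][CH:6]=[C:7](C(C)=O)[CH2:5]1`

I start with what is drawn. The ring has five members. Its nitrogen carries an acetyl group. C4 and C5 both sit on that nitrogen, and each holds a hydrogen I care about: H4 on C4, H5 on C5. C6 is bonded to C4, and C7 is bonded to C5. C7 carries the second acetyl group. C6 and C7 share the double bond.

I write the step down: `CC(=O)N1[CH2:4][CH:6]=[C:7](C(C)=O)[CH2:5]1>>CC(=O)n1[cH:4][cH:6][c:7](C(C)=O)[cH:5]1.[H][H]`.

The step drawn here, read from left to right, is a loss of dihydrogen from a five-membered ring (a 1,4-elimination across the ring).

Now I read the changes. H4-C4 breaks. C5-H5 breaks. H4-H5 forms. C4-C6 gains double-bond character. C7-C5 gains double-bond character. C6-C7 drops to a single bond.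

From the structures one would expect a hard step. The forecaster reasoned that two strong carbon-hydrogen bonds would have to break while the new bond between the hydrogens was only partly formed. It expected the stabilization of the product ring to arrive late along the path. The forecaster argued that the gain from that ring would be balanced against turning two carbon-hydrogen bonds into one hydrogen-hydrogen bond and one carbon-carbon pi bond. It reasoned that the acetyl group on nitrogen would reduce the driving force. It expected the products to lie above the reactant in electronic energy.

Now the height of the climb. The level is ωB97M-V/def2-TZVP//B3LYP-D3(BJ)/def2-SVP in the gas phase and the energies are given in electronic energy, unless something else is named; a barrier is counted from the reactant at its lowest located minimum. The calculation finds a barrier in electronic energy above the reactant at its lowest located minimum at ωB97M-V/def2-TZVP//B3LYP-D3(BJ)/def2-SVP in the gas phase that comes to 60.2 kcal/mol. The blind forecast of 55.0 kcal/mol for the barrier in electronic energy above the reactant at its lowest located minimum at ωB97M-V/def2-TZVP//B3LYP-D3(BJ)/def2-SVP in the gas phase came out 5.2 kcal/mol too low.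

I move on to the other kinds of energy, one at a time. With zero-point energy I get a barrier in electronic energy with zero-point energy above the reactant at its lowest located minimum at ωB97M-V/def2-TZVP//B3LYP-D3(BJ)/def2-SVP in the gas phase that comes to 55.2 kcal/mol. Enthalpy is the next rung, and there I have a barrier in enthalpy above the reactant at its lowest located minimum at ωB97M-V/def2-TZVP//B3LYP-D3(BJ)/def2-SVP in the gas phase that comes to 54.8 kcal/mol. Free energy comes next, with a barrier in free energy (harmonic, 1 atm) above the reactant at its lowest located minimum at ωB97M-V/def2-TZVP//B3LYP-D3(BJ)/def2-SVP in the gas phase that comes to 55.7 kcal/mol. The low modes get their own treatment, and that leaves a barrier in free energy (low modes after Grimme, 1 atm) above the reactant at its lowest located minimum at ωB97M-V/def2-TZVP//B3LYP-D3(BJ)/def2-SVP in the gas phase that comes to 55.6 kcal/mol.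

One choice remains. The standard state of a free energy is its reference point, and for a dissolved species that reference is a fixed concentration in place of a fixed pressure. On that reference I write down a barrier in free energy (harmonic, 1 M) above the reactant at its lowest located minimum at ωB97M-V/def2-TZVP//B3LYP-D3(BJ)/def2-SVP in the gas phase that comes to 55.7 kcal/mol. With the low modes treated as well, I settle on a barrier in free energy (low modes after Grimme, 1 M) above the reactant at its lowest located minimum at ωB97M-V/def2-TZVP//B3LYP-D3(BJ)/def2-SVP in the gas phase that comes to 55.6 kcal/mol.

Now where the step leads. The geometry level gives a reaction energy in electronic energy between the minima at the two ends of the path at B3LYP-D3(BJ)/def2-SVP in the gas phase that comes to 13.8 kcal/mol. The path ends show a reaction energy in electronic energy between the minima at the two ends of the path at ωB97M-V/def2-TZVP//B3LYP-D3(BJ)/def2-SVP in the gas phase that comes to 15.1 kcal/mol. The separated molecules show a reaction energy in electronic energy between the separate, relaxed molecules of the two sides at ωB97M-V/def2-TZVP//B3LYP-D3(BJ)/def2-SVP in the gas phase that comes to 16.4 kcal/mol. The blind forecast of 6.0 kcal/mol for the reaction energy in electronic energy between the separate, relaxed molecules of the two sides at ωB97M-V/def2-TZVP//B3LYP-D3(BJ)/def2-SVP in the gas phase came out 10.4 kcal/mol too low.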